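`CC(C)/[CH:6]=[S+:5]/[O-:9].CC(=O)OC[C:2]#[C:3]C`

Two bonds have to be made: C6-C3 and O9-C2. Both join one partner to the other, and the reaction as drawn is `CC(C)/[CH:6]=[S+:5]/[O-:9].CC(=O)OC[C:2]#[C:3]C>>CC(=O)OC[C:2]1=[C:3](C)[C@H:6](C(C)C)[S:5][O:9]1`.

The step drawn here, read from left to right, is a 1,3-dipolar cycloaddition of a sulfine (a thiocarbonyl oxide) to an alkyne.

On the left, C6 carries an isopropyl group and a hydrogen and is double-bonded to S5. S5 bears the positive formal charge, and O9, single-bonded to S5, bears the negative one. In the other partner, C2 and C3 share a triple bond; C2 carries the acetoxymethyl group and C3 a methyl group. The drawn connectivity joins C6 to the methyl-bearing carbon C3, and O9 to C2, the carbon with the acetoxymethyl group.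

On the right, C2, C3, C6, S5 and O9 make up a ring of five atoms, and the ester group stands outside it. C6-S5 drops to a single bond. C3-C2 is drawn as a double bond in the ring. C6 now carries four different groups: the hydrogen, the isopropyl group, S5 and C3.

The structures leave open how high the path climbs, where on it the transition state lies, and what energy separates its two ends. The two pairs of atoms to follow are C6 with C3 and O9 with C2. The bond orders are of Wiberg's kind, in the IAO basis and the charges are IAO charges. Unless something else is named, an energy here is an electronic energy at B3LYP-D3(BJ)/def2-SVP in the gas phase, and a barrier is counted from the complex of the two partners.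

How far apart do these two pairs stand on the climb, and what bond orders do they have there?

27% into the stretch of the path in which the bonds change, the electronic energy at B3LYP-D3(BJ)/def2-SVP in the gas phase stands at 16.2 kcal/mol above the complex of the two partners; C6-C3 is 2.37 Å long (bond order 0.21), O9-C2 is 2.30 Å long (0.16).

How high is the climb?

The calculation finds a 17.4 kcal/mol barrier in electronic energy above the complex of the two partners at B3LYP-D3(BJ)/def2-SVP in the gas phase. Right beside it stands a 25.1 kcal/mol barrier in electronic energy above the complex of the two partners at ωB97M-V/def2-TZVP//B3LYP-D3(BJ)/def2-SVP in the gas phase.

Where along the path does the transition state lie?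

The transition state lies at 38% of the stretch of the path in which the bonds change. Judged by how far the bond changes have come, the transition state is early. The path runs in one stage.

Then the same two pairs, C6 with C3 and O9 with C2, come up again. What lengths and bond orders do they have beyond the transition state?

50% into the stretch of the path in which the bonds change, the electronic energy at B3LYP-D3(BJ)/def2-SVP in the gas phase stands at 15.0 kcal/mol above the complex of the two partners; C6-C3 is 2.06 Å long (bond order 0.54), O9-C2 is 2.06 Å long (0.42).

The point at 50% of that stretch is not the path's end: its energy stands 74.5 kcal/mol above the minimum at the product end of the path. The step comes out with a -59.5 kcal/mol reaction energy in electronic energy between the minima at the two ends of the path at B3LYP-D3(BJ)/def2-SVP in the gas phase. Oxidised sulfur needs a larger basis than def2-SVP. With the geometries unchanged, a better level, ωB97M-V/def2-TZVP, gives this step a reaction energy of -49.8 kcal/mol.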